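Student: Here is `CC/[CH:2]=[N+:7](/C)[O-:8].CN(C)[CH:3]=[CH2:9]>>CC[C@@H:2]1[N:7](C)[O:8][C@@H:3](N(C)C)[CH2:9]1`. How far does the barrier of this step differ from one level of theory to another?

Tutor: Start with the bonds. C2-C9 and O8-C3 are the two new bonds. As drawn, nothing breaks outright: C2-N7 drops to a single bond, and C9-C3 drops to a single bond. Now read the atoms. C2 carries the ethyl group and a double bond to N7. N7 carries a methyl group and a positive charge, and O8 on N7 carries the negative charge. On the other partner, C3 carries the dimethylamino group and a double bond to the methylene end, C9. The product ring has five atoms: C2, N7, O8, C3 and C9. As drawn, from left to right, this step is a 1,3-dipolar cycloaddition of a nitrone to an alkene.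

The saddle point and the minima on both sides were optimised at B3LYP-D3(BJ)/def2-SVP, and every other level here is a single point on those geometries. At the saddle point the reacting atoms form a ring of five atoms, and its shape is endo, with dimethylamino as the reference group. So what is open? How high is the barrier at the level of the geometry, what does each other level give, and how far does each value stand from that first one?

The setting, unless another is named: electronic energy, B3LYP-D3(BJ)/def2-SVP, the gas phase, with a barrier measured from the separated molecules. There the calculation gives a 7.2 kcal/mol barrier in electronic energy above the separated molecules at B3LYP-D3(BJ)/def2-SVP in the gas phase. The step as a whole comes out with a -26.5 kcal/mol reaction energy in electronic energy between the separate, relaxed molecules of the two sides at B3LYP-D3(BJ)/def2-SVP in the gas phase.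

Take the dispersion term next, since one level has the term switched off and keeps the same basis set. That single point yields a 15.7 kcal/mol barrier in electronic energy above the separated molecules at B3LYP/def2-SVP//B3LYP-D3(BJ)/def2-SVP in the gas phase. For the whole step it has a -18.7 kcal/mol reaction energy in electronic energy between the separate, relaxed molecules of the two sides at B3LYP/def2-SVP//B3LYP-D3(BJ)/def2-SVP in the gas phase. At B3LYP-D3(BJ)/def2-SVP, in electronic energy, the D3(BJ) dispersion term lowers the barrier, counted from the separated molecules, by 8.5 kcal/mol.

Now keep the dispersion term and exchange the basis set. The first exchange brings a 6.5 kcal/mol barrier in electronic energy above the separated molecules at B3LYP-D3(BJ)/6-31G(d)//B3LYP-D3(BJ)/def2-SVP in the gas phase. The whole step stands at a -29.7 kcal/mol reaction energy in electronic energy between the separate, relaxed molecules of the two sides at B3LYP-D3(BJ)/6-31G(d)//B3LYP-D3(BJ)/def2-SVP in the gas phase. In electronic energy in the gas phase, the change from B3LYP-D3(BJ)/def2-SVP to B3LYP-D3(BJ)/6-31G(d)//B3LYP-D3(BJ)/def2-SVP moves the barrier, counted from the separated molecules, by 0.7 kcal/mol: the two values count as about the same.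

The second exchange brings a 12.6 kcal/mol barrier in electronic energy above the separated molecules at B3LYP-D3(BJ)/def2-TZVP//B3LYP-D3(BJ)/def2-SVP in the gas phase. Alongside it comes a -19.0 kcal/mol reaction energy in electronic energy between the separate, relaxed molecules of the two sides at B3LYP-D3(BJ)/def2-TZVP//B3LYP-D3(BJ)/def2-SVP in the gas phase. In electronic energy in the gas phase, the change from B3LYP-D3(BJ)/def2-SVP to B3LYP-D3(BJ)/def2-TZVP//B3LYP-D3(BJ)/def2-SVP raises the barrier, counted from the separated molecules, by 5.4 kcal/mol.

The last two levels differ from the level of the geometry in both the functional and the basis set. One of them yields a 10.1 kcal/mol barrier in electronic energy above the separated molecules at M06-2X/6-31G(d)//B3LYP-D3(BJ)/def2-SVP in the gas phase. Its value for the whole step is a -38.9 kcal/mol reaction energy in electronic energy between the separate, relaxed molecules of the two sides at M06-2X/6-31G(d)//B3LYP-D3(BJ)/def2-SVP in the gas phase. In electronic energy in the gas phase, the change from B3LYP-D3(BJ)/def2-SVP to M06-2X/6-31G(d)//B3LYP-D3(BJ)/def2-SVP raises the barrier, counted from the separated molecules, by 2.9 kcal/mol.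

The other one yields an 11.0 kcal/mol barrier in electronic energy above the separated molecules at PBE0-D3(BJ)/def2-TZVP//B3LYP-D3(BJ)/def2-SVP in the gas phase. For the whole step it has a -28.1 kcal/mol reaction energy in electronic energy between the separate, relaxed molecules of the two sides at PBE0-D3(BJ)/def2-TZVP//B3LYP-D3(BJ)/def2-SVP in the gas phase. In electronic energy in the gas phase, the change from B3LYP-D3(BJ)/def2-SVP to PBE0-D3(BJ)/def2-TZVP//B3LYP-D3(BJ)/def2-SVP raises the barrier, counted from the separated molecules, by 3.8 kcal/mol.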